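I look at `CC(C)[C@H](C)N(N)O` and at `CC(C)N(N)[C@H](C)O`, and I begin with the forecaster's first thought. The forecaster pictured a single four-centre swap with no stop in between. It reasoned that two single bonds would break and two would form around one small ring of reacting atoms.

I check that against the drawn structures. The labelled reaction is `C[CH:3](C)[C@H:2](C)[N:4](N)[OH:6]>>C[CH:3](C)[N:4](N)[C@H:2](C)[OH:6]`. In the reactant C3 is bonded to C2. In the product C3 is bonded to N4. In the reactant O6 is bonded to N4. In the product O6 is bonded to C2. C2-C3 breaks. N4-O6 breaks. C3-N4 forms. C2-O6 forms. The reacting atoms are C2, C3, N4 and O6, a ring of four. Good. I commit to that list.

Now the height of the climb. The forecaster reasoned that a saturated carbon bridging two atoms at once would be orbitally awkward. It reasoned that the oxygen would have to bridge in the same manner, leaving partial bonds all round the ring. The forecaster thought that lone pairs on the amino group and on the oxygen could help somewhat. It thought that the secondary carbon could carry some positive character, but that this help would stay limited. The barrier was therefore expected to be very high.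

Next the geometry. The forecaster expected the breaking carbon-carbon bond to be stretched beyond a normal single bond but not severed. It expected the forming carbon-oxygen bond to be partly made.

Then the position of the saddle point. The forecaster reasoned that a weak nitrogen-oxygen bond would be exchanged for a strong carbon-oxygen bond, so the product should lie below the reactant. It argued that this should keep the transition state from being late, and that the reorganisation of four bonds should keep it from being early. Its guess was central.

That is the forecast. Now the calculation. I take geometry before energy. The saddle point shows lengths of 2.07 Å for C2-C3 and 2.45 Å for N4-O6 and 2.28 Å for C3-N4 and 2.08 Å for C2-O6 at the transition state.

How far has each bond come? I need a definition here: by bond order is meant the Wiberg bond order in the IAO basis, by charge the IAO charge, at B3LYP-D3(BJ)/def2-SVP on the data set's geometries. On the two breaking bonds: C2-C3 stands at 60% of its change in bond order at the transition state, and N4-O6 stands at 87% of its change in bond order. On the two forming bonds: C3-N4 stands at 22% of its change in bond order, and C2-O6 stands at 27% of its change in bond order. Over the whole ring, the four forming and breaking bonds have made 49% of their change in bond order on average. For the oxygen the calculation gives -0.84 e on O6.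

Now the energies. The convention comes before them: barriers are counted from the reactant as the data set optimised it on its own; unless something else is named they are given in electronic energy, in the gas phase, at B3LYP-D3/TZVP. The RGD1 data set reports no path followed from this saddle point at a DFT level; it assigned the saddle point to this reaction with a trained classifier; the energies, at B3LYP-D3/TZVP, are the set's own, and the bond orders and charges are ours, at B3LYP-D3(BJ)/def2-SVP on the set's geometries. The data set lists this step in the opposite direction: the side told here as the reactant is the one that it lists as the product, and the barrier told here is counted from the data set's own energies of the saddle point and of that side.

For the climb the calculation gives a barrier of 71.3 kcal/mol in electronic energy at B3LYP-D3/TZVP in the gas phase (above the reactant as the data set optimised it on its own). Between the two sides the calculation gives a -25.9 kcal/mol reaction energy in electronic energy at B3LYP-D3/TZVP in the gas phase (between the molecules of the two sides, each as the data set optimised it on its own). For the way back the calculation gives a reverse barrier of 97.2 kcal/mol in electronic energy at B3LYP-D3/TZVP in the gas phase (above the product as the data set optimised it on its own).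

Now I go item by item. On the barrier: the blind forecast of 60.0 kcal/mol for the barrier in electronic energy at B3LYP-D3/TZVP in the gas phase (above the reactant as the data set optimised it on its own) lies 11.3 kcal/mol under the calculated value. On the breaking carbon-carbon bond: the blind forecast of 2.15 Å for C2-C3 at the transition state is 0.08 Å longer than the calculated value and counts as a hit. On the forming carbon-oxygen bond: the forecast of 1.95 Å for C2-O6 is 0.13 Å shorter than the calculated value and counts as a hit. On the position of the saddle point: the blind forecast that the transition state would be central holds: the transition state is central.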